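Two bonds have to change in `COc1ccccc1N1CCN(Cn2c(=O)oc3ccc[n:3]c32)CC1.C=C[CH2:2][Br:7]>>C=C[CH2:2][n+:3]1cccc2oc(=O)n(CN3CCN(c4ccccc4OC)CC3)c21.[Br-:7]`: N3-C2 forms and C2-Br7 breaks. The drawing shows a substitution of halide by the ring nitrogen of a pyridine-type heteroarene. The substrate offers N3, a ring nitrogen that carries no substituent, and the allyl bromide offers C2, its methylene carbon, which bears Br7. In the product N3 carries a positive charge and the bromide stands alone as an anion.

When somebody quotes me a barrier for this step, I want to know what I am holding. How high is it? Which kind of energy is it? From where is it counted? How far apart do the answers lie?

For a first number, the scale is gas-phase electronic energy, and a barrier counts from the separated molecules, unless said otherwise. A neural network potential, OrbMol v2, supplied both geometries and energies. The saddle point of this step has a barrier of 27.1 kcal/mol, in electronic energy, above the separated molecules. Only one starting conformer was followed.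

The treatment of low modes after Grimme gives each vibration an entropy between that of a harmonic oscillator and that of a free rotor, closer to the rotor the softer the vibration, while zero-point energy and enthalpy stay harmonic. On that footing the same saddle point has a barrier of 41.6 kcal/mol, in free energy (298 K, 1 atm, low modes after Grimme), above the separated molecules. The barrier, counted from the separated molecules, rises by 14.5 kcal/mol when free energy takes the place of electronic energy. Most of that rise is the price of joining two freely moving molecules into one.

The count can also begin with the two partners lying together. That choice gives a barrier of 33.7 kcal/mol, in electronic energy, above the complex of the two partners. Counted from the complex of the two partners the barrier in electronic energy is 6.6 kcal/mol higher than counted from the separated molecules. And in free energy, with that same zero? The calculation puts the saddle point at a barrier of 34.9 kcal/mol, in free energy, above the complex of the two partners. The potential was trained to reproduce ωB97M-V/def2-TZVPD.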